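What can be read off the drawing before anything is computed? The 4-(methylthio)phenyl member is `CSc1ccc([N:1]=[N+:4]=[N-:9])cc1.C/[CH:6]=[CH:3]\C=O>>CSc1ccc([N:1]2[N:4]=[N:9][C@@H:6](C)[C@H:3]2C=O)cc1`, and the trimethylsilyl member takes `C[Si](C)(C)[N:1]=[N+:4]=[N-:9]` as its azide in place of `CSc1ccc([N:1]=[N+:4]=[N-:9])cc1`. In both, the partner is `C/[CH:6]=[CH:3]\C=O`, where C3 carries the aldehyde group and C6 carries the methyl group. N1 bonds to C3 and N9 bonds to C6, and a ring of five atoms closes. The varied group sits directly on N1, an atom that gains a bond. Everything else in the two drawings is the same.

What should that one change do? The forecaster pictured the flat aryl ring conjugating with the azide. It reasoned that this ring would spread the charge developing at N1 and would make N9 a better nucleophile toward C6. The forecaster reasoned that the methylthio group would add to that push. It expected the trimethylsilyl group to offer no pi system for spreading charge. It also expected the three methyl groups to sit close to C3 and the aldehyde carbon. The forecaster judged that the flat ring would avoid that penalty. The forecaster concluded that the aryl azide would have the lower barrier, and it guessed a margin as well.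

Unless the sentence names something else, read every energy as electronic energy at ωB97M-V/def2-TZVP on geometries from B3LYP-D3(BJ)/def2-SVP in the gas phase and every barrier as measured from the separated molecules. The blind forecast that the 4-(methylthio)phenyl member would have the lower barrier holds: the barrier in electronic energy above the separated molecules at ωB97M-V/def2-TZVP//B3LYP-D3(BJ)/def2-SVP in the gas phase for the 4-(methylthio)phenyl member, 18.2 kcal/mol, is lower than that for the trimethylsilyl member, 20.2 kcal/mol. Concerning the gap, the blind forecast of 2.0 kcal/mol for the gap by which the 4-(methylthio)phenyl member would lie below the other, both barriers taken in electronic energy above the separated molecules at ωB97M-V/def2-TZVP//B3LYP-D3(BJ)/def2-SVP in the gas phase, came out exactly right, which counts as a hit. Member against member, the barrier in electronic energy above the separated molecules at ωB97M-V/def2-TZVP//B3LYP-D3(BJ)/def2-SVP in the gas phase of the 4-(methylthio)phenyl member lies 2.0 kcal/mol below that of the trimethylsilyl member.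

A barrier is one number, though. What has to be known next is how each new bond stands at the top of the path. Charges are IAO charges and bond orders are Wiberg bond orders in the IAO basis, at B3LYP-D3(BJ)/def2-SVP. The varied group stands on N1. The bond to ask about is N1-C3. How long is it in each member? N1-C3 at the transition state of the trimethylsilyl member, 2.11 Å, is shorter than that bond at the transition state of the 4-(methylthio)phenyl member, 2.21 Å. What about the other new bond, N9-C6, and the two carbons? The two members are about the same in the N9-C6 distance, the charge on C3 and the charge on C6, all at the transition state.

What is left to examine inside each member is how its two new bonds compare. Taking the 4-(methylthio)phenyl member alone, N1-C3 at the transition state of the 4-(methylthio)phenyl member, 2.21 Å, is longer than N9-C6, 1.98 Å. Which of its two bonds has come further? N9-C6 is further along than N1-C3 at the transition state of the 4-(methylthio)phenyl member. The trimethylsilyl member has its own pair of distances: N9-C6 at the transition state of the trimethylsilyl member, 1.99 Å, is shorter than N1-C3, 2.11 Å. Where does each transition state sit along its path? The transition state of the 4-(methylthio)phenyl member is early, and the transition state of the trimethylsilyl member is central.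

Do the ends of the azide carry the same charge in both? On N1, the charge on N1 at the transition state of the 4-(methylthio)phenyl member, -0.16 e, is more positive than that at the transition state of the trimethylsilyl member, -0.40 e. On N9, the charge on N9 at the transition state of the 4-(methylthio)phenyl member, -0.16 e, is more positive than that at the transition state of the trimethylsilyl member, -0.21 e. Where does the step end for each member? The reaction energy in electronic energy between the separate, relaxed molecules of the two sides at ωB97M-V/def2-TZVP//B3LYP-D3(BJ)/def2-SVP in the gas phase for the 4-(methylthio)phenyl member, -28.6 kcal/mol, is lower than that for the trimethylsilyl member, -22.7 kcal/mol. A sceptic also wants the other energy available on these structures. The barrier in electronic energy above the separated molecules at B3LYP-D3(BJ)/def2-SVP in the gas phase for the 4-(methylthio)phenyl member, 12.7 kcal/mol, is lower than that for the trimethylsilyl member, 14.4 kcal/mol.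

Does the N1-C3 distance at the transition state go along with the barrier here?

In this pair the lower barrier in electronic energy above the separated molecules at ωB97M-V/def2-TZVP//B3LYP-D3(BJ)/def2-SVP in the gas phase goes with the longer N1-C3 distance at the transition state.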